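What can be read off the drawings before any number is known? The isopropyl member is `[NH:7]=[CH2:1].CC(C)[C:6](C)([OH:5])[CH2:3]N>>N[CH2:3][CH2:1][NH2:7].CC(C)[C:6](C)=[O:5]`, the hydrogen member `[NH:7]=[CH2:1].C[CH:6]([OH:5])[CH2:3]N>>C[CH:6]=[O:5].N[CH2:3][CH2:1][NH2:7]`. In both, the imine `[CH2:1]=[NH:7]` meets an amino alcohol. C3-C1 forms and N7-H5 forms, while C6-C3 breaks and O5-H5 breaks. The reacting atoms make a ring of six atoms at the transition state. C6 bears the hydroxyl oxygen O5, a methyl group and the methylene carbon C3 in both members. Its fourth place holds an isopropyl group in `CC(C)C(C)(O)CN` and a hydrogen in `CC(O)CN`. The varied group thus sits directly on an atom that gives up one bond and becomes the carbonyl carbon of the product, `CC(=O)C(C)C` in one case and `CC=O` in the other.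

What would one make of that without a calculation? The forecaster reasoned that alkyl groups on a carbonyl carbon stabilise it by donation. It reasoned that the transition state would inherit this stabilisation. The forecaster thought that a fully substituted alcohol carbon would find relief on flattening toward a carbonyl. The forecaster judged that the isopropyl group would not obstruct the two forming bonds. The forecaster expected the isopropyl member to have the lower barrier, by a gap of a few units.

To test this, the convention has to be fixed: the level is B3LYP-D3/TZVP in the gas phase and the energies are given in electronic energy, unless something else is named; a barrier is counted from the separate reactants, each as the data set optimised it on its own. The energies are the RGD1 data set's own, at B3LYP-D3/TZVP; the set assigned each saddle point to its reaction with a trained classifier and reports no path followed from any of them at a DFT level; bond orders and charges are ours, at B3LYP-D3(BJ)/def2-SVP on the data set's geometries. On which member has which barrier: the blind forecast that the isopropyl member would have the lower barrier does not hold: the barrier in electronic energy at B3LYP-D3/TZVP in the gas phase (above the separate reactants, each as the data set optimised it on its own) for the isopropyl member, 56.2 kcal/mol, is higher than that for the hydrogen member, 52.3 kcal/mol. The blind forecast of 4.0 kcal/mol for the gap by which the isopropyl member would lie below the other, both barriers taken in electronic energy at B3LYP-D3/TZVP in the gas phase (above the separate reactants, each as the data set optimised it on its own), came out 7.9 kcal/mol too large. Set as one difference, the barrier in electronic energy at B3LYP-D3/TZVP in the gas phase (above the separate reactants, each as the data set optimised it on its own) of the isopropyl member lies 3.9 kcal/mol above that of the hydrogen member.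

What has to be known next is the saddle point itself. The group stands on C6. The bond to ask about is the breaking one between C6 and C3: C3-C6 at the transition state of the hydrogen member, 2.17 Å, is shorter than C6-C3 at the transition state of the isopropyl member, 2.23 Å. C6 also carries O5, and for the bond from O5 to H5 the optimised structures show that O5-H5 at the transition state of the isopropyl member, 1.41 Å, is shorter than H5-O5 at the transition state of the hydrogen member, 1.50 Å. Where does H5 stand relative to N7? The isopropyl member has an N7-H5 distance of 1.12 Å at the transition state of the isopropyl member, and the hydrogen member has an N7-H5 distance of 1.09 Å at the transition state of the hydrogen member. For the new carbon-carbon bond, C1-C3 at the transition state of the hydrogen member, 2.51 Å, and C3-C1 at the transition state of the isopropyl member, 2.54 Å, are about the same.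

Lengths alone do not say how much of its change each bond has made, and for that the bond orders are of Wiberg's kind, in the IAO basis, at B3LYP-D3(BJ)/def2-SVP on the data set's geometries. Within the isopropyl member, at the transition state of the isopropyl member, C3-C1 is less advanced than C6-C3, and at the transition state of the isopropyl member, O5-H5 is further along than C6-C3. Within the hydrogen member, at the transition state of the hydrogen member, C3-C6 is further along than C1-C3, and H5-O5 is further along than C3-C6 at the transition state of the hydrogen member. How evenly do the four bonds change? In the calculation the synchronicity at the transition state of the hydrogen member, 0.79, and that at the transition state of the isopropyl member, 0.82, are about the same. As a mean over the four, the mean share of their change in bond order that the four forming and breaking bonds have made at the transition state of the hydrogen member, 57%, and that at the transition state of the isopropyl member, 54%, are about the same, and the transition state is central in both members.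

What remains to ask about is the product side: the reaction energy in electronic energy at B3LYP-D3/TZVP in the gas phase (between the molecules of the two sides, each as the data set optimised it on its own) for the hydrogen member, -9.2 kcal/mol, is higher than that for the isopropyl member, -14.3 kcal/mol.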